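`CO[CH2:2][C@@H:4](C)[O:1][CH:3]=[O:6]>>CO/[CH:2]=[CH:4]\C.[O:1]=[CH:3][OH:6]`

`C[C@H:4]([CH2:2]C#N)[O:1][CH:3]=[O:6]>>C/[CH:4]=[CH:2]\C#N.[O:1]=[CH:3][OH:6]`

As drawn, from left to right, either reaction is an ester pyrolysis (syn elimination of an acid from a carboxylic or carbonic ester).

One group is swapped between the two structures: the methoxymethyl member has a methoxymethyl group on C4, the cyanomethyl member a cyanomethyl group. Everything else is the same secondary formate ester, with a methyl group and the ester oxygen O1 also on C4. The methylene carbon of the changed group is C2, a reacting atom, so the methoxy or cyano end sits directly on an atom that loses a bond. In both members the carbonyl oxygen O6 picks up H2: H2-O6 forms, H2-C2 breaks and C4-O1 breaks. C2-C4 rises to a double bond, O1-C3 rises to a double bond and C3-O6 drops to a single bond. The reacting atoms form a ring of six atoms at the transition state. Both members give formic acid; the alkene product is a methoxy-substituted propene for the methoxymethyl member and an unsaturated nitrile for the cyanomethyl member.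

The two barriers have one kind of zero: the reactant at its lowest located minimum; one set of geometries, from the gas phase, serves both media; electronic energy and the level B3LYP-D3(BJ)/def2-SVP hold for every barrier here; gaps of 1.0 kcal/mol or less are left uncalled.

In the gas phase the calculation gives 47.0 kcal/mol for the methoxymethyl member and 41.3 kcal/mol for the cyanomethyl member, a gap of 5.7 kcal/mol with the cyanomethyl member as the lower.

The methoxymethyl member comes to a barrier of 46.1 kcal/mol in a conductor-like polarizable continuum model of acetonitrile, the cyanomethyl member to one of 40.7 kcal/mol; the cyanomethyl member's is the lower by 5.4 kcal/mol.

With the change of medium the methoxymethyl member's barrier moves by -0.9 kcal/mol and the cyanomethyl member's by -0.6 kcal/mol; the gap, the cyanomethyl member's barrier less the methoxymethyl member's, goes from -5.7 kcal/mol to -5.4 kcal/mol: a move of 0.3 kcal/mol.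

Among 157 counted pairs that 169 reactions of the class form, a gap moves by 0.6 kcal/mol in the median where a barrier moves by 0.6 kcal/mol (sizes alone), and by 1.4 kcal/mol or less in eight pairs of ten; counted over the 105 pairs whose gap is called in the gas phase: the same order in the conductor-like model of acetonitrile in 99, the other order in none, too close to call in 6; this pair is among those counted.

As for a further pair of this class, take the gap in the gas phase as the estimate of the gap in the conductor-like model of acetonitrile, usually to within 1.4 kcal/mol; a barrier by itself moves by 0.6 kcal/mol in the median, no further than a gap (0.6 kcal/mol); how true the continuum model is lies outside these numbers.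

With 0.3 kcal/mol, the move of this pair's gap lies within the 1.4 kcal/mol that eight of ten keep; the order of the two holds, with the cyanomethyl member the lower in the gas phase as in the conductor-like model of acetonitrile.

How often such an estimate holds was counted on some computed cases of the class; for further cases it may hold less often.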